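The bonds to be made and broken are read off the labelled reaction `COC(=O)c1ccc([N+:7]([CH-:8][CH:2]=[CH2:1])=[CH2:9])cc1>>COC(=O)c1ccc([N:7]2[CH:8]=[CH:2][CH2:1][CH2:9]2)cc1`. As drawn, from left to right, this step is a 1,5-electrocyclisation of a C-vinyl azomethine ylide. The reactant holds an open chain of five atoms, running C9, N7, C8, C2, C1, and the bond to be made, C9-C1, joins the two ends of that chain. N7 carries a formal positive charge and stands in a double bond to C9, a methylene end. C8 carries the formal negative charge and one hydrogen, and it is bonded to N7 and C2. C2 bears one hydrogen and stands in a double bond to C1, the other methylene end. The two formal charges cancel, so the reactant is neutral overall. The third substituent on N7 is a benzene ring, which carries a methyl ester group para to N7. Beyond that aryl group, the chain atoms bear hydrogens alone. C9-C1 forms between the two methylene ends. No bond is broken outright, and the other changes are changes of order. N7-C9 drops to a single bond. C2-C1 drops to a single bond. C8-C2 rises to a double bond. No atom leaves and no hydrogen moves, so reactant and product are isomers. New in the product is a five-membered ring of N7 and four carbons, closed by C9-C1. This neutral cyclic enamine has its one ring double bond between C8 and C2, and C1 and C9 are ring methylene carbons. On geometries from B3LYP-D3(BJ)/def2-SVP throughout: electronic energies in the gas phase, with barriers from the reactant at its lowest located minimum. The barrier of this step: 8.5 kcal/mol at B3LYP-D3(BJ)/def2-SVP; 9.0 kcal/mol at B3LYP-D3(BJ)/def2-TZVP; the move, +0.5 kcal/mol. Among the 93 steps of its class computed alike the median move is +0.5 kcal/mol; between +0.3 kcal/mol and +1.0 kcal/mol lie eight of ten: this step lies inside that span. Between B3LYP-D3(BJ)/def2-SVP and B3LYP-D3(BJ)/def2-TZVP the class's median move is small, +0.5 kcal/mol: on a next step of this class computed alike it is the allowance that counts: 0.5 kcal/mol around the barrier at B3LYP-D3(BJ)/def2-SVP with the median added, as in eight of ten or more of these steps. For this step the sum is 9.0 kcal/mol and the barrier at B3LYP-D3(BJ)/def2-TZVP 9.0 kcal/mol: 0.0 kcal/mol apart, within the allowance; without the median added the miss is 0.5 kcal/mol; this step is itself among the 93 steps counted.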